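The question is how the step `C/[C:3]([N:2]=[N+:7]=[N-:1])=[N:5]\c1cccnc1>>C[c:3]1[n:2][n:7][n:1][n:5]1-c1cccnc1` runs from one end of its path to the other: where its transition state lies and how high its barrier stands.

Start with the left-hand structure. C3 carries a methyl group and has two nitrogen neighbours: it is doubly bonded to N5 and singly bonded to N2. N5 carries the pyridine ring. N2 opens a chain of three nitrogens, N2, N7 and N1, drawn with a positive formal charge on the middle atom N7 and a negative formal charge on the terminal atom N1. Now the right-hand structure. The methyl group is still on C3 and the pyridine ring is still on N5, and N5 is bonded to C3, N1 and the pyridine ring. The new ring of the product is five-membered, with four nitrogens and one carbon, and this structure carries no formal charges. As drawn, N5-N1 forms and nothing breaks.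

As drawn, from left to right, this step is an azide-tetrazole ring closure.

Throughout, the bond orders are of Wiberg's kind, in the IAO basis. In those terms, among the bonds that keep their atoms and change order between the two ends, C3-N2 goes up, while N5-C3 and N7-N1 go down. In the drawing, with the new ring in its Kekulé form, N7-N1 is double on both sides, and N2-N7 drops from double to single.

Several questions are open. Where on the path does the transition state lie? In how many stages do the bonds change? How high is the barrier, and what energy separates the two ends?

One convention covers everything that comes next: the level is B3LYP-D3(BJ)/def2-SVP in the gas phase and the energies are given in electronic energy, unless something else is named; a barrier is counted from the minimum at the reactant end of the path.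

The pair of atoms to look at is N5 and N1, the two ends of the new bond. For this pair, at 1% of the stretch of the path in which the bonds change the electronic energy at B3LYP-D3(BJ)/def2-SVP in the gas phase is 11.0 kcal/mol above the minimum at the reactant end of the path, with N5-N1 at 2.50 Å (bond order 0.11).

The saddle point is the next place to look for. The transition state lies at 34% of the stretch of the path in which the bonds change. Judged by how far the bond changes have come, the transition state is early. The climb comes out as a 14.5 kcal/mol barrier in electronic energy above the minimum at the reactant end of the path at B3LYP-D3(BJ)/def2-SVP in the gas phase. Beside it stands a 15.2 kcal/mol barrier in electronic energy above the minimum at the reactant end of the path at ωB97M-V/def2-TZVP//B3LYP-D3(BJ)/def2-SVP in the gas phase.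

Turning to the bonds as a group, along the path the bonds change in one stage. At what place on the stretch has the new bond come halfway? N5-N1 is half changed at 58% of the stretch of the path in which the bonds change.

The same pair of atoms is the thing to look at on the far side of the saddle point. At 77% of the stretch of the path in which the bonds change the electronic energy at B3LYP-D3(BJ)/def2-SVP in the gas phase is 5.6 kcal/mol above the minimum at the reactant end of the path, with N5-N1 at 1.67 Å (bond order 0.85).

At 77% of that stretch the path is not yet at its end: the energy there lies 16.1 kcal/mol above the minimum at the product end of the path. The calculation gives a reaction energy of -10.5 kcal/mol in electronic energy between the minima at the two ends of the path at B3LYP-D3(BJ)/def2-SVP in the gas phase.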